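`C[N+:1](C)([CH2:4][C:3](C1CCC1)=[CH2:6])[O-:9]`

Two methyl groups sit on N1 in the step as drawn, `C[N+:1](C)([CH2:4][C:3](C1CCC1)=[CH2:6])[O-:9]>>C[N:1](C)[O:9][CH2:6][C:3](C1CCC1)=[CH2:4]`. The step drawn here, read from left to right, is a [2,3]-Meisenheimer rearrangement of an allylic amine oxide. In the reactant, N1 carries a formal positive charge and bears four substituents: these two methyl groups, the oxygen O9 with a formal negative charge, and the methylene carbon C4. C4 is joined to C3, which carries a cyclobutyl ring, a carbocycle of four atoms, and is double-bonded to the methylene end C6. Along the bonds, the path from O9 to C6 runs through N1, C4 and C3. On going to the product, C6-O9 forms, a new carbon-oxygen bond between the two ends of that path, and C4-N1 breaks. C3-C4 rises to a double bond and C6-C3 drops to a single bond. In the product `[CH2:4]=[C:3]([CH2:6][O:9][N:1](C)C)C1CCC1`, O9 bears C6 and N1, the nitrogen is neutral with its two methyl groups, and C4 is the new methylene end of the double bond, with no formal charge left on any atom. Counted from the reactant at its lowest located minimum: electronic energies, gas phase, geometries from B3LYP-D3(BJ)/def2-SVP throughout. The barrier of this step: 14.7 kcal/mol at B3LYP-D3(BJ)/def2-SVP; 25.2 kcal/mol at ωB97M-V/def2-TZVP; the move, +10.5 kcal/mol. In its class 91 steps are computed alike, median move +10.7 kcal/mol; between +8.9 kcal/mol and +11.9 kcal/mol fall eight of ten moves: this step lies inside that span. The ωB97M-V/def2-TZVP barrier of a next step computed alike is estimated from its B3LYP-D3(BJ)/def2-SVP barrier by adding the class's median, and 1.8 kcal/mol is the allowance: in the class itself that held for eight of ten or more of the steps. By themselves this step's two barriers differ by 10.5 kcal/mol; with the median added the sum reads 25.4 kcal/mol and misses by 0.2 kcal/mol: within the allowance. The 91 steps counted include this step.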